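Start with the azide as drawn, `COC(=O)[N:4]=[N+:9]=[N-:1]`. N4 carries the ester group, N9 sits in the middle of the chain, and N1 is the bare end. Now the alkene, `COC(OC)/[CH:2]=[CH:6]\C`. The double bond joins C2 and C6, and its two substituents are cis. C2 carries the central carbon of the dimethyl acetal, with its two methoxy groups, and C6 carries a plain methyl group. Each end of the azide can go to either end of the alkene, so there is a fork with two ways of closing the ring.

Path 2 is drawn as `COC(=O)[N:4]=[N+:9]=[N-:1].COC(OC)/[CH:2]=[CH:6]\C>>COC(=O)[N:4]1[N:9]=[N:1][C@@H:6](C)[C@H:2]1C(OC)OC`. Here N4-C2 forms and N1-C6 forms. The acetal ends up on the ring carbon joined to N4, right beside the ester-bearing nitrogen, and the methyl group ends up on the ring carbon joined to N1. Path 1 is drawn as `COC(=O)[N:4]=[N+:9]=[N-:1].COC(OC)/[CH:2]=[CH:6]\C>>COC(=O)[N:4]1[N:9]=[N:1][C@@H:2](C(OC)OC)[C@H:6]1C`. Here N4-C6 forms and N1-C2 forms. The methyl group now stands on the ring carbon joined to N4, and the acetal stands on the ring carbon joined to N1. Both products are five-membered rings made of three nitrogens and two carbons, and on either path C2-C6 and N4-N9 each drop to a single bond. The two paths differ in which nitrogen meets which carbon.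

One would expect the methyl group on C6 to push electron density toward C2. The forecaster reasoned that the filled orbital of the alkene would feed the empty orbital of the azide. The forecaster thought that C2 would be the better donor carbon and that the acetal should leave this polarization in place. It reasoned that N1 should bond to that carbon and that N4 should take C6. That pairing would be the one of path 1. The forecaster argued that path 2 would press the ester group on N4 against the acetal on C2, and that path 1 would set the ester group beside the small methyl group. The forecaster expected that path 1 would have the lower barrier.

The level is ωB97M-V/def2-TZVP//B3LYP-D3(BJ)/def2-SVP in the gas phase, the energies are given in electronic energy and a barrier is counted from the separated molecules, unless something else is named. The blind forecast that path 1 would have the lower barrier does not hold: the barrier in electronic energy above the separated molecules at ωB97M-V/def2-TZVP//B3LYP-D3(BJ)/def2-SVP in the gas phase on path 1, 19.0 kcal/mol, and that on path 2, 18.8 kcal/mol, are about the same.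

What do the two saddle points look like? At the transition state of each path the reacting atoms form a ring of five atoms. By bond order is meant the Wiberg bond order in the IAO basis, by charge the IAO charge, at B3LYP-D3(BJ)/def2-SVP. How far have the new bonds come? N4-C2 has made 32% of its change in bond order at the transition state of path 2, and N1-C6 has made 40% of its change in bond order. For the other way of closing the ring, N4-C6 has made 30% of its change in bond order at the transition state of path 1, and N1-C2 has made 35% of its change in bond order. The transition state is early in both paths.

Next come the charges on the reacting atoms, beginning with the azide ends. The two paths are about the same in the charge on N4 and the charge on N1, all at the transition state. The alkene carbons are the atoms to compare now. The calculation has a charge of -0.05 e on C6 at the transition state of path 1 and a charge of -0.18 e on C2. Beside these stand a charge of -0.10 e on C2 at the transition state of path 2 and a charge of -0.12 e on C6.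

Beyond the saddle points lie the two isomeric rings, and a chemist making either one will want to compare them. The reaction energy in electronic energy between the separate, relaxed molecules of the two sides at ωB97M-V/def2-TZVP//B3LYP-D3(BJ)/def2-SVP in the gas phase on path 1, -33.9 kcal/mol, is higher than that on path 2, -35.1 kcal/mol.

One further pair of barriers belongs here. Path 2 also comes to a barrier on path 2 of 11.0 kcal/mol in electronic energy above the separated molecules at B3LYP-D3(BJ)/def2-SVP in the gas phase. Path 1 comes to a barrier on path 1 of 12.0 kcal/mol in electronic energy above the separated molecules at B3LYP-D3(BJ)/def2-SVP in the gas phase.

Set side by side, the barrier in electronic energy above the separated molecules at ωB97M-V/def2-TZVP//B3LYP-D3(BJ)/def2-SVP in the gas phase of path 2 and that of path 1 lie 0.2 kcal/mol apart, which counts as about the same. Path 2 and path 1 lie too close to name a winner.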